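`C/[N:9]=[N+:1](\C)[N-:7]c1c(F)c(F)c(F)c(F)c1F.Cl[C:2]#[CH:8]>>C[N:9]1[N:1](C)[N:7](c2c(F)c(F)c(F)c(F)c2F)[CH:8]=[C:2]1Cl`

`CCOC(=O)[N-:7]/[N+:1](C)=[N:9]/C.Cl[C:2]#[CH:8]>>CCOC(=O)[N:7]1[N:1](C)[N:9](C)[C:2](Cl)=[CH:8]1`

Read from left to right, both reactions drawn here are of one class: each is a 1,3-dipolar cycloaddition of an azimine to an alkyne.

The single change between the two structures is the group on N7: the pentafluorophenyl member has a pentafluorophenyl ring there, bound through a ring carbon, and the ethoxycarbonyl member has an ethoxycarbonyl group, bound through its carbonyl carbon. Each azimine is an open chain of three nitrogen atoms, N9, N1 and N7. The central atom, N1, bears a methyl group and the formal positive charge. N9 is an end of the chain, joined to N1 by a double bond and bearing a methyl group of its own. N7, the other end, is joined to N1 by a single bond and bears the formal negative charge. The partner in both members is one alkyne, with chlorine on C2 and hydrogen on C8. In both reactions two bonds form, N9-C2 and N7-C8, and the drawings show no bond breaking outright. N9-N1 drops to a single bond, and C2-C8, triple in the alkyne, is a double bond in the product. The changed group thus sits directly on a reacting atom, one that gains a bond. Each product is a neutral five-membered ring of N9, N1, N7, C8 and C2, with methyl groups on N9 and N1.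

The numbers compared are electronic energies at B3LYP-D3(BJ)/def2-SVP; one set of geometries, from the gas phase, serves both media; which barrier is the lower is said only for gaps over 1.0 kcal/mol; the two barriers have the same kind of zero: the separated molecules.

In the gas phase, the pentafluorophenyl member has a barrier of 9.4 kcal/mol and the ethoxycarbonyl member one of 4.8 kcal/mol: the ethoxycarbonyl member has the lower barrier, by 4.6 kcal/mol.

In a conductor-like polarizable continuum model of acetonitrile the barrier is 13.0 kcal/mol for the pentafluorophenyl member and 9.2 kcal/mol for the ethoxycarbonyl member, a gap of 3.8 kcal/mol with the ethoxycarbonyl member as the lower.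

The pentafluorophenyl member's barrier moves by +3.6 kcal/mol from the gas phase to the conductor-like model of acetonitrile, the ethoxycarbonyl member's by +4.4 kcal/mol; taken as the ethoxycarbonyl member's barrier less the pentafluorophenyl member's, the gap is -4.6 kcal/mol in the gas phase and -3.8 kcal/mol in the conductor-like model of acetonitrile, a move of 0.8 kcal/mol.

For the 354 pairs counted in this class, which 297 reactions make up, the same change of medium moves a barrier by 3.7 kcal/mol in the median and a pair's gap by 1.1 kcal/mol, sizes without sign; eight of ten gaps move by 2.1 kcal/mol or less; the order that is called in the gas phase, in 213 pairs, stands in the conductor-like model of acetonitrile in 173, is turned round in 2 and is too close to call in 38; this pair is among those counted.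

If a further pair of this class is in question, the estimate of the gap in the conductor-like model of acetonitrile is the gap in the gas phase, to within 2.1 kcal/mol in eight cases of ten; a barrier by itself moves by 3.7 kcal/mol in the median, at least twice as far as a gap (1.1 kcal/mol); these numbers are on the change of medium alone, not on how true the continuum model is.

This pair's own move of the gap, 0.8 kcal/mol, lies within the 2.1 kcal/mol that covers eight cases of ten; the pair's order holds: the ethoxycarbonyl member has the lower barrier in the gas phase and in the conductor-like model of acetonitrile.

How often such an estimate holds was counted on some computed cases of the class; for further cases it may hold less often.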